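Two bonds have to change in `C[C:3](=O)[C@@:7]1(C)[CH:6]=[CH:4][C:5](c2ccccc2F)=[CH:9]1>>C[C:3](=O)[C@H:9]1[C:7](C)=[CH:6][CH:4]=[C:5]1c1ccccc1F`: C3-C9 forms and C3-C7 breaks. As drawn, from left to right, this step is a [1,5]-sigmatropic shift of an acyl group around a cyclopentadiene ring.

Read the structures with me. What is C3? It is the carbonyl carbon of the acetyl group. Where does it sit on the left? On C7, the ring carbon that also bears a methyl group. The ring is five-membered, its atoms run C7, C6, C4, C5, C9, and the fluorophenyl group stands on C5. On the right the acetyl group stands on C9, which carries a hydrogen on both sides, and C7 keeps its methyl group. What happens to the ring bonds? C7-C6 rises to a double bond and C5-C4 rises to a double bond; C9-C5 drops to a single bond and C4-C6 drops to a single bond.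

The saddle point of this step and the minima on both sides were optimised at B3LYP-D3(BJ)/def2-SVP, and every other level you meet here is a single point on those geometries. How high is the barrier at each level? How far does the number differ from one level to the next? And what of the reaction energy? Unless something else is named, an energy here is an electronic energy at B3LYP-D3(BJ)/def2-SVP in the gas phase, and a barrier is counted from the reactant at its lowest located minimum.

Hold the geometries in place and take the levels one at a time. Going from B3LYP-D3(BJ)/def2-SVP to M06-2X/6-31G(d)//B3LYP-D3(BJ)/def2-SVP, in electronic energy in the gas phase, moves the barrier, counted from the reactant at its lowest located minimum, by 0.8 kcal/mol, which counts as about the same. Now come two levels that carry one functional and differ in basis set. Going from B3LYP-D3(BJ)/def2-SVP to PBE0-D3(BJ)/def2-SVP//B3LYP-D3(BJ)/def2-SVP, in electronic energy in the gas phase, lowers the barrier, counted from the reactant at its lowest located minimum, by 1.5 kcal/mol. For the partner of that pair, going from B3LYP-D3(BJ)/def2-SVP to PBE0-D3(BJ)/def2-TZVP//B3LYP-D3(BJ)/def2-SVP, in electronic energy in the gas phase, moves the barrier, counted from the reactant at its lowest located minimum, by 1.0 kcal/mol, which counts as about the same. Which level is left? Going from B3LYP-D3(BJ)/def2-SVP to ωB97X-D/6-311+G(d,p)//B3LYP-D3(BJ)/def2-SVP, in electronic energy in the gas phase, raises the barrier, counted from the reactant at its lowest located minimum, by 2.8 kcal/mol.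

And the barriers themselves? The barrier in electronic energy above the reactant at its lowest located minimum in the gas phase, always with the saddle point and the minima on both sides as optimised at B3LYP-D3(BJ)/def2-SVP, comes to 17.5 kcal/mol at B3LYP-D3(BJ)/def2-SVP, 18.3 kcal/mol at M06-2X/6-31G(d), 16.1 kcal/mol at PBE0-D3(BJ)/def2-SVP, 16.5 kcal/mol at PBE0-D3(BJ)/def2-TZVP and 20.3 kcal/mol at ωB97X-D/6-311+G(d,p).

How do the two ends of the path stand to each other? The calculation gives a -6.2 kcal/mol reaction energy in electronic energy between the separate, relaxed molecules of the two sides at B3LYP-D3(BJ)/def2-SVP in the gas phase. Next comes a -5.3 kcal/mol reaction energy in electronic energy between the separate, relaxed molecules of the two sides at M06-2X/6-31G(d)//B3LYP-D3(BJ)/def2-SVP in the gas phase. The pair with one functional brings a -6.3 kcal/mol reaction energy in electronic energy between the separate, relaxed molecules of the two sides at PBE0-D3(BJ)/def2-SVP//B3LYP-D3(BJ)/def2-SVP in the gas phase. Its partner brings a -6.2 kcal/mol reaction energy in electronic energy between the separate, relaxed molecules of the two sides at PBE0-D3(BJ)/def2-TZVP//B3LYP-D3(BJ)/def2-SVP in the gas phase. The remaining level gives you a -5.6 kcal/mol reaction energy in electronic energy between the separate, relaxed molecules of the two sides at ωB97X-D/6-311+G(d,p)//B3LYP-D3(BJ)/def2-SVP in the gas phase.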